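In the reactant `C/[CH:1]=[CH:2]/[CH-:9][N+:8]#[C:4]C(C)(C)C`, a tert-butyl group sits on C4 and a methyl group on C1, and each of C9 and C2, which stand between them in the chain, bears one hydrogen. C4 is triply bonded to N8, which carries a formal positive charge; C9 next to it carries a formal negative charge, and C2 and C1 are joined by a trans double bond. The reaction as drawn is `CC(C)(C)[C:4]#[N+:8][CH-:9]/[CH:2]=[CH:1]/C>>CC(C)(C)[C:4]1=[N:8][CH:9]=[CH:2][C@@H:1]1C`. As drawn, from left to right, this step is a 1,5-electrocyclisation of a C-vinyl nitrile ylide. The open chain runs C4, N8, C9, C2, C1, and its two end atoms are the ones that become bonded. The new bond C4-C1 forms and closes a five-membered ring that holds one nitrogen. C2-C1 drops to a single bond, and C9-C2 rises to a double bond. The product `C[C@H:1]1[CH:2]=[CH:9][N:8]=[C:4]1C(C)(C)C` is a neutral ring with no formal charges, and its carbon-nitrogen link at the tert-butyl group is a double bond. C1 is now a stereocentre, bearing the methyl group and one hydrogen. Both barriers are electronic energies in the gas phase, counted from the reactant at its lowest located minimum, on geometries from B3LYP-D3(BJ)/def2-SVP. Between B3LYP-D3(BJ)/def2-SVP and B3LYP-D3(BJ)/def2-TZVP this step's barrier moves by -0.5 kcal/mol: from 12.8 kcal/mol to 12.3 kcal/mol. Over 145 steps of the class, computed alike, that change has a median of -0.6 kcal/mol; its middle eight tenths run from -1.0 kcal/mol to -0.4 kcal/mol: this step lies inside that span. For a next step of this class computed alike, add the class's median to its barrier at B3LYP-D3(BJ)/def2-SVP and allow 0.4 kcal/mol either way for the barrier at B3LYP-D3(BJ)/def2-TZVP: eight of ten or more of the steps counted came within the allowance. With nothing added this step's barriers at B3LYP-D3(BJ)/def2-SVP and at B3LYP-D3(BJ)/def2-TZVP lie 0.5 kcal/mol apart; the sum with the median, 12.2 kcal/mol, is 0.1 kcal/mol off, within the allowance. This step belongs to the 145 steps counted.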